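What happens to the atoms in `COC(OC)[C@@H:5]([SiH3:9])[C:4](C)=[O:2]>>COC(OC)/[CH:5]=[C:4](/C)[O:2][SiH3:9]`, and how high is the climb?

Start with what the drawing gives you. C5 carries a hydrogen, the silyl group through Si9, C4, and a carbon with two methoxy groups. C4 carries a methyl group and is double-bonded to O2, so it is the carbonyl carbon of a ketone. On the right-hand side, Si9 sits on O2, while C5 keeps its hydrogen and C4 keeps its methyl group. Si9-O2 forms and Si9-C5 breaks. As drawn, C5-C4 rises to a double bond and C4-O2 drops to a single bond. The two atoms that silicon moves between, C5 and O2, are joined through C4.

The step drawn here, read from left to right, is a 1,3-shift of a silyl group from carbon to oxygen.

What should one expect from these structures? The forecaster pictured silicon bridging carbon and oxygen at once. It reasoned that silicon would readily expand its coordination. The forecaster reasoned that the lone pairs of O2 would reach silicon while Si9-C5 stayed largely intact. Only with silicon five-coordinate should Si9-C5 lengthen and let go. The forecaster concluded that Si9-O2 would change before Si9-C5. It expected one transition state with no intermediate, and it expected the path to run in a single stage. That transition state should lie midway, neither clearly early nor late. The forecaster inferred a value for the barrier from the small unsubstituted silyl group.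

Now follow the path from the reactant end. From here on we work with the calculation: here the level is B3LYP-D3(BJ)/def2-SVP in the gas phase, energies are told in electronic energy and a barrier is measured from the minimum at the reactant end of the path, save where something else is named. Bond orders are Wiberg bond orders in the IAO basis and charges are IAO charges.

Keep your eye on Si9, O2 and C5: at 2% of the stretch of the path in which the bonds change, the electronic energy at B3LYP-D3(BJ)/def2-SVP in the gas phase is 9.2 kcal/mol above the minimum at the reactant end of the path, with Si9-O2 at 2.58 Å (bond order 0.06), Si9-C5 at 1.94 Å (0.83).

Where does the transition state lie? The transition state comes at 58% of the stretch of the path in which the bonds change. The blind forecast that the transition state would be central holds: judged by how far the bond changes have come at the transition state, 57% on average (under 40% early, over 60% late), the transition state is central; the per cent of the stretch says where it lies on the way, which is another measure.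

Do Si9-O2 and Si9-C5 change together or one after the other? Si9-O2 has made half of its change by 54% of the stretch of the path in which the bonds change, and Si9-C5 has made half of its change by 55% of that stretch. The blind forecast that Si9-O2 would change before Si9-C5 along the path stays open: the calculation does not settle it. On the shape of the path, the forecast that the path would run in one stage holds: along the path the bonds change in one stage.

How high is the climb? The calculation gives a barrier of 28.0 kcal/mol at ωB97M-V/def2-TZVP//B3LYP-D3(BJ)/def2-SVP in the gas phase, in electronic energy, above the minimum at the reactant end of the path. The path itself carries a barrier of 32.8 kcal/mol at B3LYP-D3(BJ)/def2-SVP in the gas phase, in electronic energy, above the minimum at the reactant end of the path. The blind forecast of 31.0 kcal/mol for the barrier in electronic energy above the minimum at the reactant end of the path at B3LYP-D3(BJ)/def2-SVP in the gas phase lies 1.8 kcal/mol under the calculated value and counts as a hit.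

Look once more at Si9, O2 and C5: at 99% of the stretch of the path in which the bonds change, the electronic energy at B3LYP-D3(BJ)/def2-SVP in the gas phase is 15.0 kcal/mol above the minimum at the reactant end of the path, with Si9-O2 at 1.72 Å (bond order 0.72), Si9-C5 at 2.83 Å (0.03). At 99% of that stretch the path is not yet at its end: the energy there lies 21.9 kcal/mol above the minimum at the product end of the path. The step has a -6.9 kcal/mol reaction energy at B3LYP-D3(BJ)/def2-SVP in the gas phase, in electronic energy, between the minima at the two ends of the path.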